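Read as drawn, `C/[N+:1]([CH2-:9])=[CH:3]\c1ccc(F)cc1` has N1 carrying a methyl group and standing between two carbons: C9 is a methylene end with two hydrogens, and C3 bears one hydrogen and a fluorophenyl ring. The second molecule, `C[C:2]#[CH:8]`, is a terminal alkyne: C8 bears one hydrogen and C2 bears a methyl group.

Each end of the first molecule can meet either end of the second, and two paths open from this pair. In `C/[N+:1]([CH2-:9])=[CH:3]\c1ccc(F)cc1.C[C:2]#[CH:8]>>C[N:1]1[CH2:9][CH:8]=[C:2](C)[C@H:3]1c1ccc(F)cc1`, the path called substituted carbon at substituted carbon, C3-C2 forms and C9-C8 forms. In `C/[N+:1]([CH2-:9])=[CH:3]\c1ccc(F)cc1.C[C:2]#[CH:8]>>C[N:1]1[CH2:9][C:2](C)=[CH:8][C@H:3]1c1ccc(F)cc1`, the path called substituted carbon at unsubstituted carbon, C3-C8 forms and C9-C2 forms. Both paths close a five-membered ring made of N1, C3, C2, C8 and C9, and on either path C3-N1 drops to a single bond and C2-C8 drops to a double bond. The products differ in where the methyl group stands. In `C[C:2]1=[CH:8][CH2:9][N:1](C)[C@@H:3]1c1ccc(F)cc1` it sits on C2, next to C3 and its aryl ring. In `C[C:2]1=[CH:8][C@@H:3](c2ccc(F)cc2)[N:1](C)[CH2:9]1` C2 is bonded to C9, and C8 lies between C2 and C3.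

The forecaster reasoned that joining C3 to C2 would press the aryl ring against the methyl group in the transition state. It thought that sending C3 to C8 and C9 to C2 would relieve that contact. The forecaster pictured the largest donor lobe of the first molecule on C3. It reasoned, probably mistakenly, that the absence of the donating methyl group would give C8 the larger accepting lobe; a donor usually puts that lobe on its own carbon, here C2. On that premise, the forecaster judged that pairing C3 with C8 would join the two large lobes. The forecaster expected that the path joining C3 to C8 and C9 to C2 would have the lower barrier.

Unless something else is named, an energy here is an electronic energy at ωB97M-V/def2-TZVP on geometries from B3LYP-D3(BJ)/def2-SVP in the gas phase and a barrier is counted from the separated molecules. On the two barriers, the blind forecast that the substituted carbon at unsubstituted carbon path would have the lower barrier does not hold: the barrier in electronic energy above the separated molecules at ωB97M-V/def2-TZVP//B3LYP-D3(BJ)/def2-SVP in the gas phase on the substituted carbon at unsubstituted carbon path, 0.8 kcal/mol, and that on the substituted carbon at substituted carbon path, 0.5 kcal/mol, are about the same.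

Each path can now be followed to its saddle point, where the reacting atoms form a ring of five atoms. The bond orders are of Wiberg's kind, in the IAO basis, at B3LYP-D3(BJ)/def2-SVP.

Take the path toward `C[C:2]1=[CH:8][CH2:9][N:1](C)[C@@H:3]1c1ccc(F)cc1`. C9-C8 at the transition state of the substituted carbon at substituted carbon path, 2.39 Å, is shorter than C3-C2, 2.56 Å. On the bond-order scale, C3-C2 has covered 17% of the way to its product bond order at the transition state of the substituted carbon at substituted carbon path, and C9-C8 has covered 23% of the way to its product bond order.

Now the path toward `C[C:2]1=[CH:8][C@@H:3](c2ccc(F)cc2)[N:1](C)[CH2:9]1`. C3-C8 at the transition state of the substituted carbon at unsubstituted carbon path, 2.45 Å, and C9-C2, 2.45 Å, are about the same. In bond order, C3-C8 has covered 20% of the way to its product bond order at the transition state of the substituted carbon at unsubstituted carbon path, and C9-C2 has covered 21% of the way to its product bond order. C9-C2 and C3-C8 are about equally far along at the transition state of the substituted carbon at unsubstituted carbon path.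

As for the position of these saddle points along their paths, the transition state is early in both paths.

The two barriers can now be set side by side. The barrier in electronic energy above the separated molecules at ωB97M-V/def2-TZVP//B3LYP-D3(BJ)/def2-SVP in the gas phase of the substituted carbon at substituted carbon path and that of the substituted carbon at unsubstituted carbon path lie 0.3 kcal/mol apart, which counts as about the same. The substituted carbon at substituted carbon path and the substituted carbon at unsubstituted carbon path lie too close to name a winner.

The two ring products can be compared as well. The reaction energy in electronic energy between the separate, relaxed molecules of the two sides at ωB97M-V/def2-TZVP//B3LYP-D3(BJ)/def2-SVP in the gas phase on the substituted carbon at unsubstituted carbon path, -88.5 kcal/mol, and that on the substituted carbon at substituted carbon path, -89.3 kcal/mol, are about the same.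

A second pair of barriers comes from the method used for the geometries. The barrier in electronic energy above the separated molecules at B3LYP-D3(BJ)/def2-SVP in the gas phase on the substituted carbon at unsubstituted carbon path, -0.5 kcal/mol, is higher than that on the substituted carbon at substituted carbon path, -1.6 kcal/mol.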